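Take first only what is drawn, and ask what it commits us to. On the left stands `CC/C(C)=[N:6]\[OH:1]`. Oxygen O1 carries hydrogen H1 and is bonded to nitrogen N6. N6 is joined by a double bond to a carbon that bears one methyl group and one ethyl group. On the right stands `CC[C+](C)[NH:6][O-:1]`. There the former H1 sits on N6, O1 carries a formal negative charge, and the carbon with the methyl and ethyl groups carries a formal positive charge and is joined to N6 by a single bond. Setting the two drawings side by side, N6-H1 forms and O1-H1 breaks. The hydrogen therefore moves between two atoms that are bonded directly to each other.

What can be claimed from this alone, with no calculation at hand? Only expectations, and they deserve to be kept apart from anything established. One would expect H1 to cross a tight three-membered arrangement of oxygen, nitrogen and hydrogen. The forecaster reasoned that this arrangement and an uphill reaction would both add to the barrier, and it settled on a figure for that barrier. The forecaster argued that H1 could not leave O1 without engaging N6, so it expected the two bonds to change in concert. The forecaster concluded that an uphill reaction should place the transition state late. It expected one smooth stage through a single saddle.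

That makes four claims to test: a height, a place on the path, a sequence and a shape. Testing them calls for agreed terms. For the energies, unless something else is named, an energy here is an electronic energy at B3LYP-D3(BJ)/def2-SVP in the gas phase, and a barrier is counted from the minimum at the reactant end of the path. For the bonds, by bond order is meant the Wiberg bond order in the IAO basis.

What is there to look at in the molecule on the way up? The thing to watch is H1 between its two neighbours: how far it stands from each, how much of each bond is present, and what the energy is at that moment. Take a point on the climb. 26% into the stretch of the path in which the bonds change, the electronic energy at B3LYP-D3(BJ)/def2-SVP in the gas phase stands at 29.6 kcal/mol above the minimum at the reactant end of the path; N6-H1 is 1.38 Å long (bond order 0.13), O1-H1 is 1.02 Å long (0.70).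

One point settles nothing about the top of the climb, so the next thing to establish is where that top stands. The transition state comes at 72% of the stretch of the path in which the bonds change. And how high is it? The calculation arrives at a barrier in electronic energy above the minimum at the reactant end of the path at B3LYP-D3(BJ)/def2-SVP in the gas phase that comes to 53.6 kcal/mol. Beside that figure stands a barrier in electronic energy above the minimum at the reactant end of the path at ωB97M-V/def2-TZVP//B3LYP-D3(BJ)/def2-SVP in the gas phase that comes to 55.7 kcal/mol.

Now the claims can be taken one at a time. The blind forecast of 57.0 kcal/mol for the barrier in electronic energy above the minimum at the reactant end of the path at B3LYP-D3(BJ)/def2-SVP in the gas phase was 3.4 kcal/mol too high. As for the place of the saddle point on the path, the blind forecast that the transition state would be late holds: judged by how far the bond changes have come, the transition state is late.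

Do the two bonds change together, or one after the other? A sceptic wants a mark for each bond separately. N6-H1 is half changed at 60% of the stretch of the path in which the bonds change; O1-H1 is half changed at 55% of that stretch. The blind forecast that the two bonds would change together along the path is left without a verdict here.

How many stages does the path have, and is there any resting place along it? The forecast that the path would run in one stage holds: the path runs in one stage.

What remains is the far side of the saddle point. The same pair of distances and bond orders needs reading once more, along with the energy at that spot. 89% into the stretch of the path in which the bonds change, the electronic energy at B3LYP-D3(BJ)/def2-SVP in the gas phase stands at 50.2 kcal/mol above the minimum at the reactant end of the path; N6-H1 is 1.07 Å long (bond order 0.70), O1-H1 is 1.41 Å long (0.13). At 89% of that stretch the path is not yet at its end: the energy there lies 42.6 kcal/mol above the minimum at the product end of the path. The calculation closes the account with a reaction energy in electronic energy between the minima at the two ends of the path at B3LYP-D3(BJ)/def2-SVP in the gas phase that comes to 7.6 kcal/mol.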